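Two bonds have to be made in `Cl[C:6]#[N+:3][N-:9]c1ccccc1.CO[CH:4]=[CH2:8]>>CO[C@H:4]1[C:6](Cl)=[N:3][N:9](c2ccccc2)[CH2:8]1`: C6-C4 and N9-C8. As drawn, from left to right, this step is a 1,3-dipolar cycloaddition of a nitrile imine to an alkene. As drawn, nothing breaks outright, and the two molecules keep every atom they bring.

The left-hand molecule is a short charged chain with a phenyl ring at one end. Chlorine sits on C6, and C6 is triple-bonded to N3. N3 carries a formal positive charge, and its neighbour N9 carries a formal negative charge and the phenyl ring. The right-hand molecule is methyl vinyl ether: C4 carries the methoxy group and one hydrogen, C8 is the methylene end, and a double bond joins C4 to C8.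

C6-C4 forms, joining the chlorine-bearing carbon of one molecule to the methoxy-bearing carbon of the other. N9-C8 forms at the opposite end, joining the phenyl-bearing nitrogen to the methylene carbon. C6-N3 drops to a double bond, and C4-C8 drops to a single bond. At the transition state, the reacting atoms C6, N3, N9, C8 and C4 form a ring of five atoms.

The product is a neutral five-membered ring, with both formal charges gone. C6 now bears the chlorine and a double bond to N3, and N9 bears the phenyl ring. C4 bears the methoxy group and one hydrogen and is drawn as a stereocentre, with one configuration shown. C8 bears two hydrogens between its new bond to N9 and its bond to C4.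

On geometries from B3LYP-D3(BJ)/def2-SVP throughout: electronic energies in the gas phase, with barriers from the separated molecules. Between B3LYP-D3(BJ)/def2-SVP and B3LYP-D3(BJ)/def2-TZVP this step's barrier moves by +2.1 kcal/mol: from 2.1 kcal/mol to 4.2 kcal/mol. That move has a median of +2.6 kcal/mol in its class (173 steps computed alike) and runs from +2.1 kcal/mol to +3.9 kcal/mol in eight of ten: this step lies at the lower edge of that span. A next step of this class computed alike: its barrier at B3LYP-D3(BJ)/def2-SVP plus the class's median, give or take 1.3 kcal/mol, is what to expect at B3LYP-D3(BJ)/def2-TZVP: it held in eight of ten or more of these steps. For this step the sum is 4.7 kcal/mol and the barrier at B3LYP-D3(BJ)/def2-TZVP 4.2 kcal/mol: 0.5 kcal/mol apart, within the allowance; with nothing added the two barriers lie 2.1 kcal/mol apart; this step is one of the 173 steps counted.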